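Reacting atoms as drawn in `[cH:1]1[cH:2][cH:8][n:3][n:4][cH:5]1.C[C:10](C1CC1)=[CH2:7]>>C[C@:10]1(C2CC2)[C@H:5]2[CH:1]=[CH:2][C@H:8]([N:3]=[N:4]2)[CH2:7]1`: C10 carries a methyl group and a cyclopropyl group, while C7 is the bare methylene end of the same alkene. On the other partner, C5 and C8 are carbons of the six-membered ring, each with one hydrogen and each bonded to one of the two adjacent nitrogens, N4 and N3. C1 and C2 link them along the other side of the ring.

C8-C7 and C5-C10 are the two new bonds: the methylene end goes to C8, and the carbon with the two groups goes to C5. In the product, N3-N4 rises to a double bond and C1-C2 rises to a double bond, while C8-N3, N4-C5, C2-C8 and C1-C5 each drop to a single bond. C7-C10 drops to a single bond as well. C5 and C8 end up joined by three bridges: C1 and C2, N3 and N4, C7 and C10. As drawn, from left to right, this step is a Diels-Alder reaction of an azine with an alkene or allene.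

The saddle point and the minima on both sides were optimised at B3LYP-D3(BJ)/def2-SVP, and every other level here is a single point on those structures. What does a single point at PBE0-D3(BJ)/def2-SVP do to the barrier? What does one at ωB97M-V/def2-TZVP do? How high is the barrier at each of the three levels? Convention for these notes: what follows is electronic energy at B3LYP-D3(BJ)/def2-SVP in the gas phase, with each barrier counted from the separated molecules, wherever nothing else is named.

I note the shifts ahead of the barriers. Taking the single points one at a time, in electronic energy in the gas phase, the change from B3LYP-D3(BJ)/def2-SVP to PBE0-D3(BJ)/def2-SVP//B3LYP-D3(BJ)/def2-SVP lowers the barrier, counted from the separated molecules, by 3.7 kcal/mol. For the remaining single point, in electronic energy in the gas phase, the change from B3LYP-D3(BJ)/def2-SVP to ωB97M-V/def2-TZVP//B3LYP-D3(BJ)/def2-SVP raises the barrier, counted from the separated molecules, by 3.3 kcal/mol.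

As for the height of the saddle point itself, the barrier in electronic energy above the separated molecules in the gas phase, always with the saddle point and the minima on both sides as optimised at B3LYP-D3(BJ)/def2-SVP, comes to 23.5 kcal/mol at B3LYP-D3(BJ)/def2-SVP, 19.8 kcal/mol at PBE0-D3(BJ)/def2-SVP and 26.8 kcal/mol at ωB97M-V/def2-TZVP.

The last question is the energy between the two sides of the step, the drawn product against the two starting molecules. The geometry's own level comes with a -5.8 kcal/mol reaction energy at B3LYP-D3(BJ)/def2-SVP in the gas phase, in electronic energy, between the separate, relaxed molecules of the two sides. The next single point comes with a -15.4 kcal/mol reaction energy at PBE0-D3(BJ)/def2-SVP//B3LYP-D3(BJ)/def2-SVP in the gas phase, in electronic energy, between the separate, relaxed molecules of the two sides. The remaining single point comes with a -10.6 kcal/mol reaction energy at ωB97M-V/def2-TZVP//B3LYP-D3(BJ)/def2-SVP in the gas phase, in electronic energy, between the separate, relaxed molecules of the two sides.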